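Which groups sit on or next to the reacting atoms of `CC(=O)O[C:2]1=[CH:3][CH2:8][S:6](=O)(=O)[C@H:5]1C`? An acetoxy group sits on C2 through its ester oxygen, a methyl group and one hydrogen sit on C5, and S6 carries two oxo groups. The step as drawn is `CC(=O)O[C:2]1=[CH:3][CH2:8][S:6](=O)(=O)[C@H:5]1C>>CC(=O)O/[C:2]([CH:3]=[CH2:8])=[CH:5]/C.O=[S:6]=O`. As drawn, from left to right, this step is a cheletropic loss of sulfur dioxide from a 3-sulfolene to a diene.

How is the reactant built? It is a five-membered ring of C2, C3, C8, S6 and C5, with sulfur as its one ring heteroatom. C2 and C3 are joined by the double bond of the ring, and C3 bears one hydrogen. C8 is a methylene group between C3 and S6. C5 lies between S6 and C2 and is a stereocentre, drawn with a defined configuration.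

Which bonds break? Two bonds break, C8-S6 and C5-S6, and these are the two bonds that hold S6 in the ring. The ring opens, and S6 leaves with its two oxygens as sulfur dioxide, `O=S=O`.

What becomes of the carbon chain? C3-C2 drops to a single bond. C8-C3 rises to a double bond, and C2-C5 rises to a double bond.

What does each carbon of the new diene bear? In `[CH2:8]=[CH:3]/[C:2](=[CH:5]\C)OC(C)=O`, C8 is a methylene end and C3 bears one hydrogen. The acetoxy group stays on C2, an inner carbon of the diene. C5 bears one hydrogen and the methyl group, drawn on the same side of C2-C5 as C3 and across from the acetoxy oxygen.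

Gas phase, electronic energies, barriers from the reactant at its lowest located minimum; the geometries come from B3LYP-D3(BJ)/def2-SVP.

This step's barrier is 22.2 kcal/mol at B3LYP-D3(BJ)/def2-SVP and 27.3 kcal/mol at B3LYP-D3(BJ)/def2-TZVP: it moves by +5.1 kcal/mol. Over 477 steps of the class, computed alike, that change has a median of +5.2 kcal/mol; its middle eight tenths run from +3.7 kcal/mol to +6.3 kcal/mol: this step lies inside that span. For a next step of this class computed alike: add the class's median to the barrier at B3LYP-D3(BJ)/def2-SVP and allow for 1.5 kcal/mol: so near the sum came to the barrier at B3LYP-D3(BJ)/def2-TZVP in eight of ten or more of these steps. Held against this step: the sum, 27.4 kcal/mol, lies 0.1 kcal/mol from the barrier at B3LYP-D3(BJ)/def2-TZVP, 27.3 kcal/mol: inside the allowance. On the same geometries the more reliable ωB97M-V/def2-TZVP gives this step a barrier of 37.3 kcal/mol.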